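At the reactant end of the path, before any bond has started to change, there are two molecules, tert-butyl azide and allyl methyl ether. The change as drawn is `CC(C)(C)[N:4]=[N+:3]=[N-:1].COC[CH:6]=[CH2:9]>>COC[C@H:6]1[N:4](C(C)(C)C)[N:3]=[N:1][CH2:9]1`. As drawn, from left to right, this step is a 1,3-dipolar cycloaddition of an azide to an alkene.

Start with the azide. It is a chain of three nitrogens, N4, N3 and N1, in that order. N4 is the one with a substituent: it carries the tert-butyl group, a carbon with three methyl groups on it. N3 in the middle has a formal positive charge. N1 at the open end has a formal negative charge and carries nothing else. The azide is drawn with a double bond on each side of N3.

Now the alkene. Its double bond joins C6 and C9. C9 is a plain methylene end with two hydrogens. C6 has one hydrogen and bears the methoxymethyl group: next to C6 stands a methylene carbon, then an oxygen, then a methyl group.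

Which atoms meet? The product answers that. N4-C6 forms: the nitrogen with the tert-butyl group joins the carbon with the methoxymethyl group. N1-C9 forms: the open end of the azide joins the methylene end of the alkene. Those are the two new bonds, and no bond comes apart in the drawing. C6-C9 drops to a single bond. N4-N3 drops to a single bond. N3-N1 is drawn double in the azide and double in the product.

The product is one ring running through C6, N4, N3, N1 and C9, with no formal charges on it. Its N4 has three single bonds, to the tert-butyl carbon, to N3 and to C6. Its C9 is a ring methylene between C6 and N1. Its C6 holds four different things, hydrogen, the methoxymethyl group, N4 and C9, and the drawing fixes one configuration there. The two groups from the starting materials end up on neighbouring ring atoms, N4 and C6, while N3 and N1 carry no substituent at all.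

At B3LYP-D3(BJ)/def2-SVP in the gas phase: electronic energies, counted from the complex of the two partners; a bond's progress is the share made of its change in Wiberg bond order between the path's two ends. The barrier comes to 19.3 kcal/mol, the reaction energy to -21.0 kcal/mol. The saddle point has N4-C6 at 2.17 Å (bond order 0.32) and N1-C9 at 2.08 Å (bond order 0.40). There the two forming bonds have come 37% of their way on the mean; in its class, 434 steps computed alike, the median is 35% and eight of ten lie between 26% and 39%: this step lies inside that span. Up to a reaction energy of -21.0 kcal/mol, their median, these steps make up the more downhill half, with saddle points at a median of 34%; the other half at 37%: in this class the bonds have come less far at the saddle points of the more downhill steps; this step is of the more downhill half. Three classes computed alike, in the order of their median reaction energies, each with that median and with the median of how far the bonds have come at its saddle points: 166 steps of the kind an intramolecular Diels-Alder reaction: -36.3 kcal/mol, 35%; this step's own class, 434 steps: -21.0 kcal/mol, 35%; 71 steps of the kind a 1,3-dipolar cycloaddition of nitrous oxide to an alkene: +0.9 kcal/mol, 42%. Eight of ten or more of the steps of this step's class keep within 9 points of its median; allow for as much on a next step of the class; less far the more downhill that next step is. At the more reliable ωB97M-V/def2-TZVP the median reaction energy for the 1,3-dipolar cycloaddition of nitrous oxide to an alkene would be about -5 kcal/mol in place of +0.9 kcal/mol, so over half of the steps counted for it are downhill, not uphill.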